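The methyl member: `c1ccc([N-:3][N+:4]#[CH:9])cc1.C[C:7]#[CH:2]>>C[c:7]1[n:3](-c2ccccc2)[n:4][cH:9][cH:2]1`. The bromo member: `c1ccc([N-:3][N+:4]#[CH:9])cc1.Br[C:7]#[CH:2]>>Br[c:7]1[n:3](-c2ccccc2)[n:4][cH:9][cH:2]1`.

One class holds both reactions shown: taken from left to right as drawn, either one is a 1,3-dipolar cycloaddition of a nitrile imine to an alkyne.

Same in both members: the nitrile imine on the left, a phenyl ring on N3, negative formal charge on N3, positive formal charge on N4, and N4 triple-bonded to C9, which carries one hydrogen. Its partner on the left is a terminal alkyne, C7 triple-bonded to C2, with one hydrogen on C2. On the right stands one molecule per member, a pyrazole: a ring of five atoms, running C7, N3, N4, C9, C2 and back to C7. Note for later: the right-hand side has two bonds that the left-hand side lacks, C9-C2 and N3-C7. Both formal charges are gone. No atom leaves, and no link between two atoms is gone outright; C9-N4 and C2-C7 are triple on the left and ring bonds on the right. The one thing changed is the group on C7: a methyl group in the methyl member, a bromine atom in the bromo member. It sits directly on an atom whose bonds change, on both sides: on the left on the alkyne carbon C7, on the right on the ring carbon C7, the end of the new bond to N3.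

Neither the level nor the medium changes: each number is a reaction energy at B3LYP-D3(BJ)/def2-SVP in the gas phase; neither kind of energy has structures of its own: structures and harmonic frequencies are those of B3LYP-D3(BJ)/def2-SVP; both reaction energies are defined alike: the difference between the separate, relaxed molecules of the two sides, with the left-hand side subtracted; lower means further towards the negative; at 1.0 kcal/mol or less apart, two reaction energies are too close to call; in the zero-point-corrected energy each molecule's electronic energy is raised by the zero-point energy of its harmonic vibrations.

The methyl member's reaction energy in electronic energy amounts to -106.1 kcal/mol, the bromo member's to -110.4 kcal/mol; the difference comes to 4.3 kcal/mol, and the lower value belongs to the bromo member.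

The reaction energies in the zero-point-corrected energy are -99.4 kcal/mol (the methyl member) and -104.4 kcal/mol (the bromo member); the bromo member's reaction energy is the lower of the two, by 5.0 kcal/mol.

The bromo member's reaction energy less the methyl member's equals the energy of an exchange on paper, in which the bromo member's reaction runs forwards and the methyl member's backwards.

The shifts from electronic energy to the zero-point-corrected energy are +6.7 kcal/mol (the methyl member) and +6.0 kcal/mol (the bromo member); that takes the difference from -4.3 kcal/mol to -5.0 kcal/mol: a change of 0.7 kcal/mol.

Within the class (190 counted pairs from 199 reactions), the median sizes are 5.9 kcal/mol for the shift of a reaction energy and 0.1 kcal/mol for the change of a difference; in eight pairs out of ten the change stays at 0.4 kcal/mol or less; of 136 pairs with a lower member in electronic energy, that member is still the lower in the zero-point-corrected energy in 135, the other one in none, and the call is too close in 1; this pair was itself counted for the class.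

If a pair is a new one of this class, estimate the difference in the zero-point-corrected energy by the one in electronic energy; eight times out of ten the two lie within 0.4 kcal/mol; the lower member stays the lower in 135 of 136 pairs that can be ranked; one reaction energy alone shifts by 5.9 kcal/mol in the median, at least double the 0.1 kcal/mol of a difference; agreement between the two settings is counted; the accuracy of the harmonic treatment is a separate matter.

This pair's own difference changes by 0.7 kcal/mol between the two settings, outside the rule's 0.4 kcal/mol; in electronic energy as in the zero-point-corrected energy, the lower reaction energy belongs to the bromo member.

How often such an estimate holds was counted on some computed cases of the class; for further cases it may hold less often.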